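A: The forecaster could see the two structures, the bonds that change, the level and the medium; it could see none of the calculation's numbers. The step as drawn is `COC(=O)Oc1ccc[c:4]([O:2]/[C:7](C)=[N:8]/C)c1>>COC(=O)Oc1ccc[c:4]([N:8](C)[C:7](C)=[O:2])c1`.

B: Take me through the drawing.

A: The step drawn here, read from left to right, is a Chapman rearrangement.

A: On the left, the ring carbon C4 is bonded to O2, O2 to C7, and C7 is double-bonded to N8. C7 and N8 each carry a methyl group. The carbonate ester group stands meta to C4. On the right, C4 is bonded to N8, and C7 is single-bonded to N8 and double-bonded to O2. So C4-N8 forms and C4-O2 breaks.

B: What picture of the transition state did that give the forecaster?

A: The forecaster pictured C4, O2, C7 and N8 joined in one tight cycle, with N8 attacking C4 while C4-O2 lengthens.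

B: And the cost of that?

A: The forecaster reasoned that substitution at C4 on an unactivated ring would be costly. It argued that the tight cycle would force a poor angle of attack on the nitrogen lone pair. It judged that the meta carbonate group would give only weak inductive help. The forecaster concluded that this poor geometry would be the main part of the barrier.

B: And the two partial bonds?

A: The forecaster reasoned that two partial bonds tied to one carbon should be of similar length. It expected C4-O2 to be slightly shorter than C4-N8, since oxygen bonds should be shorter than nitrogen bonds at comparable bond order. The forecaster thought the downhill step would pull the transition state toward the reactant. It concluded that the cyclic constraint would keep the structure balanced, and that the transition state would be central.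

B: Now the calculation. How high is the climb?

A: Unless something else is named, an energy here is an enthalpy at ωB97M-V/def2-TZVP on geometries from B3LYP-D3(BJ)/def2-SVP in the gas phase, and a barrier is counted from the reactant at its lowest located minimum. The two sides of the step are separated by a reaction energy of -20.8 kcal/mol in enthalpy between the separate, relaxed molecules of the two sides at ωB97M-V/def2-TZVP//B3LYP-D3(BJ)/def2-SVP in the gas phase. In the calculation the step has a barrier in enthalpy above the reactant at its lowest located minimum at ωB97M-V/def2-TZVP//B3LYP-D3(BJ)/def2-SVP in the gas phase that comes to 37.0 kcal/mol. The blind forecast of 42.0 kcal/mol for the barrier in enthalpy above the reactant at its lowest located minimum at ωB97M-V/def2-TZVP//B3LYP-D3(BJ)/def2-SVP in the gas phase was 5.0 kcal/mol too high.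

B: What do the bonds look like at the top?

A: The two ends of the path have a C4-O2 distance of 1.38 Å at the reactant end of the path and a C4-N8 distance of 1.42 Å at the product end of the path. The optimised saddle point has a C4-N8 distance of 1.80 Å at the transition state. The forecast of 1.95 Å for C4-N8 was 0.15 Å too long, which counts as a hit. On the oxygen side, the same structure has a C4-O2 distance of 1.68 Å. The forecast of 1.85 Å for C4-O2 was 0.17 Å too long.

B: What motion carries the structure across?

A: The saddle point comes with a single imaginary frequency of 585i cm-1. C4-N8 makes up 47% of the stretching of the two forming and breaking bonds in the imaginary mode, and C4-O2 makes up 53% of the stretching of the two forming and breaking bonds in the imaginary mode.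

B: And the electrons around the cycle?

A: Bond orders are Wiberg bond orders in the IAO basis and charges are IAO charges, at B3LYP-D3(BJ)/def2-SVP. At C7 the computed structure has an O2-C7 bond order of 1.26 at the transition state and a C7-N8 bond order of 1.57. The nitrogen goes from N8 with a charge of -0.32 e at the reactant end of the path to N8 with a charge of -0.21 e at the transition state. The oxygen goes from O2 with a charge of -0.32 e at the reactant end of the path to O2 with a charge of -0.39 e at the transition state. The ring carbon goes from C4 with a charge of 0.22 e at the reactant end of the path to C4 with a charge of 0.25 e at the transition state.

B: How far have the two bonds at C4 come?

A: The saddle point has a C4-N8 bond order of 0.52 and a C4-O2 bond order of 0.59. C4-N8 has made 50% of its change in bond order, and C4-O2 has made 40% of its change in bond order. The two forming and breaking bonds have made 45% of their change in bond order on average, with a synchronicity of 0.89 at the transition state. Along the path the bonds change in one stage. The blind forecast that the transition state would be central holds: this is a central transition state.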